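The forecaster thought that this oxygen was already bound to boron. That thought is where I begin too. I write the step down as drawn: `C[Si](C)(C)CC[CH:9]=[O+:8][BH3-:3]>>C[Si](C)(C)CC[CH2:9][O:8][BH2:3]`. As drawn, from left to right, this step is a hydride shift from boron to carbon in the Lewis adduct of a borane and a carbonyl compound.

I read the left side. O8 is joined to C9 by a double bond and to B3 by a single bond. O8 bears a formal positive charge. B3 bears a formal negative charge. B3 carries three hydrogens, and H3 is one of them. C9 carries one hydrogen and a chain of two methylene groups. That chain ends at a silicon atom with three methyl groups.

Now the right side. C9 carries two hydrogens, and H3 is one of them. O8 has two single bonds. B3 keeps two hydrogens. The formal charges are gone.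

That fixes the drawn changes. H3-C9 forms. B3-H3 breaks. C9-O8 drops to a single bond.

What would someone make of this with the structures alone? The forecaster reasoned that the formal charges made C9 strongly electrophilic. It concluded that the hydride should reach C9 from an adduct that was already activated. The forecaster judged that the loss of charge separation should make the step strongly downhill. It expected an easy delivery of the hydride because the carbonyl was polarised and the step ran downhill. The forecaster expected an early transition state for the same reason. At that point the boron-hydrogen bond should have stretched only modestly from its normal length. The new carbon-hydrogen bond should still be long.

That is the whole forecast, and I leave it there. I turn to the calculation and take one question at a time.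

I need energies now, and I fix their terms once: energies are given in electronic energy at ωB97M-V/def2-TZVP//B3LYP-D3(BJ)/def2-SVP in the gas phase, unless something else is named, and a barrier is counted from the reactant at its lowest located minimum.

I start with the two ends of the step. The step comes with a reaction energy in electronic energy between the separate, relaxed molecules of the two sides at ωB97M-V/def2-TZVP//B3LYP-D3(BJ)/def2-SVP in the gas phase that comes to -36.6 kcal/mol.

Next, the height of the climb. The calculation gives a barrier in electronic energy above the reactant at its lowest located minimum at ωB97M-V/def2-TZVP//B3LYP-D3(BJ)/def2-SVP in the gas phase that comes to 14.1 kcal/mol. The blind forecast of 9.0 kcal/mol for the barrier in electronic energy above the reactant at its lowest located minimum at ωB97M-V/def2-TZVP//B3LYP-D3(BJ)/def2-SVP in the gas phase lies 5.1 kcal/mol under the calculated value.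

I move on to the top of that climb. The saddle point carries a single imaginary frequency of 244i cm-1. The path has a single stage. What moves in that mode? Of the stretching of the two forming and breaking bonds in the imaginary mode, H3-C9 makes up 99%. Of the stretching of the two forming and breaking bonds in the imaginary mode, B3-H3 makes up 1%.

Now the geometry, one bond at a time, and the carbon side goes ahead of the boron side. The product carries H3-C9 measuring 1.10 Å at the product end of the path. The optimised structure has H3-C9 measuring 2.09 Å at the transition state. The forecast of 1.55 Å for H3-C9 is 0.54 Å shorter than the calculated value.

I cross to the boron side. The reactant carries B3-H3 measuring 1.22 Å at the reactant end of the path. The optimised structure shows B3-H3 measuring 1.24 Å at the transition state. The forecast of 1.35 Å for B3-H3 is 0.11 Å longer than the calculated value.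

Lengths are done. I want the electrons next, and I fix those terms once as well: charges are IAO charges and bond orders are Wiberg bond orders in the IAO basis, at B3LYP-D3(BJ)/def2-SVP.

I begin with the moving hydrogen. The computed structure shows H3-C9 with a bond order of 0.06 at the transition state and B3-H3 with a bond order of 0.88. Then I look around the oxygen. There I find C9-O8 with a bond order of 1.51 and B3-O8 with a bond order of 0.54.

Charges make sense only in pairs, so I set each atom beside itself. Boron shows a charge of -0.26 e on B3 at the reactant end of the path and a charge of -0.20 e on B3 at the transition state. The carbon shows a charge of 0.28 e on C9 at the reactant end of the path and a charge of 0.33 e on C9 at the transition state. The moving hydrogen shows a charge of -0.02 e on H3 at the reactant end of the path and a charge of -0.02 e on H3 at the transition state.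

One question remains. How far have the two bonds come at the top? H3-C9 stands at 4% of its change in bond order. B3-H3 stands at 9% of its change in bond order. On average the two forming and breaking bonds stand at 6% of their change in bond order. The blind forecast that the transition state would be early holds: this is an early transition state.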